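`CO[C:6]1=[N:4][C@H:9](c2ccc([N+](=O)[O-])cc2)[CH2:1]1>>CO[C:6](/[N:4]=[CH:9]/c1ccc([N+](=O)[O-])cc1)=[CH2:1]`

`CO[C:6]1=[N:4][C@H:9](C2OCCO2)[CH2:1]1>>CO[C:6](/[N:4]=[CH:9]/C1OCCO1)=[CH2:1]`

Read from left to right, both reactions drawn here are of one class: each is a four-electron ring opening of a 1-azetine.

One change separates the two structures: the group on C9. In the 4-nitrophenyl member, C9 carries a benzene ring with a nitro group para to the point of attachment. In the 1,3-dioxolan-2-yl member, it carries a five-membered ring of three carbons and two oxygens, joined to C9 through the carbon between the two oxygens. Everything else in the drawings is shared.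

Each reactant is built on a four-membered ring of three carbons and one nitrogen, with one double bond in the ring. Going round it: C1 is a methylene carbon bonded to C6 and C9; C6 carries a methoxy group and is double-bonded to N4; N4 is bonded to C9; C9 carries one hydrogen and the varied group, and is a stereocentre as drawn.

Reading left to right, C1-C9 breaks and no bond forms, which opens the ring. C6-N4 drops to a single bond. C1-C6 rises to a double bond, and so does N4-C9. The varied group sits directly on a reacting atom, at one end of the bond that breaks.

The products are open-chain azadienes. C1 is now a terminal methylene carbon, the methoxy group stays on C6, and C9 is an imine carbon carrying its hydrogen and the varied group.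

All barriers here are electronic energies in the gas phase; each structure is the one optimised at B3LYP-D3(BJ)/def2-SVP, whatever the level of its energy; the two barriers have one kind of zero: the reactant at its lowest located minimum; at 1.0 kcal/mol or less a gap counts as too close to call.

At B3LYP-D3(BJ)/def2-SVP the barrier is 29.5 kcal/mol for the 4-nitrophenyl member and 38.1 kcal/mol for the 1,3-dioxolan-2-yl member: the 4-nitrophenyl member has the lower one, by 8.6 kcal/mol.

At B3LYP-D3(BJ)/def2-TZVP one finds a barrier of 28.5 kcal/mol for the 4-nitrophenyl member and of 36.0 kcal/mol for the 1,3-dioxolan-2-yl member: the 4-nitrophenyl member has the lower one, by 7.5 kcal/mol.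

With the change of level the 4-nitrophenyl member's barrier moves by -1.0 kcal/mol and the 1,3-dioxolan-2-yl member's by -2.1 kcal/mol; the 1,3-dioxolan-2-yl member's barrier less the 4-nitrophenyl member's makes a gap of +8.6 kcal/mol before the change and of +7.5 kcal/mol after, a move of 1.1 kcal/mol.

Across 399 counted pairs of 336 reactions in this class, a single barrier moves by a median of 1.3 kcal/mol, the gap of a pair by a median of 0.3 kcal/mol, signs left aside; eight of ten gaps keep within 1.0 kcal/mol; where the gap is called at B3LYP-D3(BJ)/def2-SVP, in 266 pairs, the order holds at B3LYP-D3(BJ)/def2-TZVP in 243, turns in none and is too close to call in 23; this pair is one of those counted.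

Turning to a further pair of the class, the gap at B3LYP-D3(BJ)/def2-TZVP is usually found within 1.0 kcal/mol of the gap at B3LYP-D3(BJ)/def2-SVP; against a gap's 0.3 kcal/mol, a barrier's own median move is 1.3 kcal/mol: twice as much or more; these numbers are on the change of level alone, not on how true either level is.

Worked on this pair: a move of 1.1 kcal/mol, beyond the 1.0 kcal/mol that eight of ten keep; and the order stands: the lower barrier is the 4-nitrophenyl member's at B3LYP-D3(BJ)/def2-SVP and at B3LYP-D3(BJ)/def2-TZVP.

How often such an estimate holds was counted on some computed cases of the class; for further cases it may hold less often.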